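I begin with what the forecaster could see. It had the structures and the bonds that change. It had no number from the calculation: no length, no energy, no bond order. I put myself in the same place and read the drawing.

The step as drawn is `C/[N:6]=[CH:2]/[CH:5]=[C:7](/c1ccc(Br)cc1)[O:4][C:3](C)=O>>C[N:6](/[CH:2]=[CH:5]\[C:7](c1ccc(Br)cc1)=[O:4])[C:3](C)=O`

As drawn, from left to right, this step is a 1,5-shift of an acyl group from oxygen to nitrogen.

I walk along the left side. N6 carries a methyl group and is double-bonded to C2. C2 is joined to C5. C5 is double-bonded to C7. C7 carries the bromophenyl group and O4. O4 carries the acetyl group through C3, and C3 keeps its own methyl group and its carbonyl oxygen. Now the right side. C3 stands on N6. O4 stands on C7 alone, as a ketone oxygen.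

I fix the bookkeeping. N6-C3 forms. O4-C3 breaks. C7-O4 rises to a double bond. C2-C5 rises to a double bond. N6-C2 drops to a single bond. C5-C7 drops to a single bond. That is settled, and I turn to the forecast.

The forecaster pictured the nitrogen lone pair attacking C3 while O4-C3 loosened. The forecaster assumed a single transition state with both bonds partly changed. The forecaster judged the imine nitrogen a reasonable nucleophile but not a very strong one. The forecaster thought the entropic penalty small for an intramolecular step. It reasoned that the step had to reorganize a conjugated system. It guessed a barrier on those points. The forecaster reasoned that a strongly downhill step with that reorganization should pass a transition state near the middle. Both partial bonds should then have comparable lengths. The forming bond should be slightly longer than the breaking one. The forecaster guessed a figure for each of the two.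

I leave the forecast there and open the calculation. Geometry comes before energy for me, so I start with the forming bond.

The finished bond is N6-C3 at 1.41 Å at the product end of the path. The saddle point has N6-C3 at 1.86 Å at the transition state. The forecast of 1.85 Å for N6-C3 was 0.01 Å too short, which counts as a hit.

Now the breaking bond. It starts as O4-C3 at 1.38 Å at the reactant end of the path. The optimised saddle point has O4-C3 at 1.54 Å at the transition state. The forecast of 1.80 Å for O4-C3 was 0.26 Å too long.

Next I want the energies. The level is ωB97M-V/def2-TZVP//B3LYP-D3(BJ)/def2-SVP in the gas phase and the energies are given in free energy (low modes after Grimme, 1 M), unless something else is named; a barrier is counted from the reactant at its lowest located minimum. The step as a whole comes with a -7.5 kcal/mol reaction energy in free energy (low modes after Grimme, 1 M) between the separate, relaxed molecules of the two sides at ωB97M-V/def2-TZVP//B3LYP-D3(BJ)/def2-SVP in the gas phase. How high is the climb? The calculation gives a barrier of 12.1 kcal/mol in free energy (low modes after Grimme, 1 M) above the reactant at its lowest located minimum at ωB97M-V/def2-TZVP//B3LYP-D3(BJ)/def2-SVP in the gas phase. The blind forecast of 28.0 kcal/mol for the barrier in free energy (low modes after Grimme, 1 M) above the reactant at its lowest located minimum at ωB97M-V/def2-TZVP//B3LYP-D3(BJ)/def2-SVP in the gas phase was 15.9 kcal/mol too high.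

That leaves the look of the saddle point, and for it I need the electrons. The charges are IAO charges and the bond orders are of Wiberg's kind, in the IAO basis, at B3LYP-D3(BJ)/def2-SVP. The two bonds at the acetyl carbon carry a bond order of 0.44 for N6-C3 at the transition state and a bond order of 0.69 for O4-C3. Along the chain I read a bond order of 1.64 for N6-C2 and a bond order of 1.24 for C2-C5. At its other end stand a bond order of 1.49 for C5-C7 and a bond order of 1.20 for C7-O4.

I check the atoms one at a time. On N6 I find a charge of -0.27 e on N6 at the reactant end of the path, then a charge of -0.18 e on N6 at the transition state. On O4 I find a charge of -0.33 e on O4 at the reactant end of the path, then a charge of -0.37 e on O4 at the transition state. On C3 I find a charge of 0.54 e on C3 at the reactant end of the path, then a charge of 0.51 e on C3 at the transition state.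

How far has the exchange come? N6-C3 stands at 40% of its change in bond order. O4-C3 stands at 29% of its change in bond order. The two forming and breaking bonds have made 35% of their change in bond order on average. The blind forecast that the transition state would be central does not hold: the transition state is early.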